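`C[N-:2][N+:5]#[C:9]C(F)(F)F.COC(OC)[C:8]#[C:4]C`

Look at the two partners with me, and ask what sits on each reacting atom. Every member starts from the same partner, `C[N-:2][N+:5]#[C:9]C(F)(F)F`. Read it from one end to the other: a methyl group on N2, which bears the formal negative charge; then N5, which bears the formal positive charge; then C9, which carries a trifluoromethyl group. The second partner is an alkyne. One alkyne carbon, C4, carries a methyl group in every member, and the other, C8, carries the group that varies. Here is the dimethoxymethyl member as a whole reaction, with its reacting atoms labelled: `C[N-:2][N+:5]#[C:9]C(F)(F)F.COC(OC)[C:8]#[C:4]C>>COC(OC)[c:8]1[c:9](C(F)(F)F)[n:5][n:2](C)[c:4]1C`.

What has to happen? Two bonds form, C9-C8 and N2-C4. You can follow them from the alkyne: C8 meets C9, and C4 meets N2. At the transition state the reacting atoms form a ring of five atoms: N2, N5, C9, C8 and C4. Now look at the product as drawn. C9 keeps its trifluoromethyl group and stands next to C8, C4 keeps its methyl group and stands next to N2, and N2 keeps its own methyl group. C9-N5 and C8-C4, drawn as triple bonds in the partners, are ring bonds in the product. This is the same in all four members, as you can see from the 3-furyl product, `Cc1c(-c2ccoc2)c(C(F)(F)F)nn1C`.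

So what differs? Only the group on C8, the atom that meets C9. Four alkynes come into play, and you can sort them into two pairs by the atom attached to C8. In the first pair that atom is a saturated carbon bearing oxygen. The dimethoxymethyl alkyne, `C[C:4]#[C:8]C(OC)OC`, has two oxygens on that carbon, and the acetoxymethyl alkyne, `C[C:4]#[C:8]COC(C)=O`, has one. In the second pair C8 is attached directly to a ring carbon. The 3-furyl alkyne, `CC#Cc1ccoc1`, has a five-membered ring containing one oxygen. The pentafluorophenyl alkyne, `CC#Cc1c(F)c(F)c(F)c(F)c1F`, has a six-membered ring with a fluorine on each of its five remaining ring carbons.

What might you foresee from these drawings alone? A forecaster who saw no numbers tried exactly that. The forecaster reasoned that the trifluoromethyl group would make the first partner poor in electrons. It reasoned that the alkyne would then act as the donor. The forecaster expected that a group able to push up the alkyne's occupied level would ease the step, and that one able to spread the change building at C8 would do the same. The forecaster argued that the 3-furyl group would do both and would give the lowest barrier. It judged that the pentafluorophenyl group would work against donation, but that its flat conjugated ring would still earn it second place. The forecaster expected that the two saturated groups would be unable to conjugate, would withdraw electrons and would add bulk next to C8. It reasoned that the acetoxymethyl group would be the slimmer of these and would come third. It reasoned that the dimethoxymethyl group, with its two oxygens, would have the highest barrier.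

Time for the numbers. The level is ωB97M-V/def2-TZVP//B3LYP-D3(BJ)/def2-SVP in the gas phase, the energies are given in electronic energy and a barrier is counted from the complex of the two partners, unless something else is named.

How high are the four barriers? The blind forecast that the barriers would rise in the order the 3-furyl member, the pentafluorophenyl member, the acetoxymethyl member and the dimethoxymethyl member stays open: the calculation does not settle it: in rising order of the barrier in electronic energy above the complex of the two partners at ωB97M-V/def2-TZVP//B3LYP-D3(BJ)/def2-SVP in the gas phase: the 3-furyl member, 14.5 kcal/mol, and the dimethoxymethyl member, 14.6 kcal/mol, and the pentafluorophenyl member, 14.6 kcal/mol, and the acetoxymethyl member, 15.2 kcal/mol, about the same. Across the series you have a range of 0.7 kcal/mol between the lowest and the highest value of the barrier in electronic energy above the complex of the two partners at ωB97M-V/def2-TZVP//B3LYP-D3(BJ)/def2-SVP in the gas phase in the series.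

Which other quantity should you look at next? Take the reaction energy, one member at a time, starting with the pair of saturated groups. The calculation finds a reaction energy for the dimethoxymethyl member of -110.3 kcal/mol in electronic energy between the minima at the two ends of the path at ωB97M-V/def2-TZVP//B3LYP-D3(BJ)/def2-SVP in the gas phase. Beside it stands a reaction energy for the acetoxymethyl member of -110.5 kcal/mol in electronic energy between the minima at the two ends of the path at ωB97M-V/def2-TZVP//B3LYP-D3(BJ)/def2-SVP in the gas phase. Turning to the pair with rings on C8, you meet a reaction energy for the 3-furyl member of -112.1 kcal/mol in electronic energy between the minima at the two ends of the path at ωB97M-V/def2-TZVP//B3LYP-D3(BJ)/def2-SVP in the gas phase. The series is completed by a reaction energy for the pentafluorophenyl member of -111.4 kcal/mol in electronic energy between the minima at the two ends of the path at ωB97M-V/def2-TZVP//B3LYP-D3(BJ)/def2-SVP in the gas phase.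

Now go to the saddle point itself, and measure the two forming bonds there. In rising order of the length of N2-C4 at the transition state: the pentafluorophenyl member, 2.39 Å, and the 3-furyl member, 2.41 Å, about the same; the dimethoxymethyl member, 2.46 Å, and the acetoxymethyl member, 2.48 Å, about the same. At the other forming bond, the optimised structures have C9-C8 measuring 2.32 Å at the transition state of the pentafluorophenyl member and C9-C8 measuring 2.33 Å at the transition state of the dimethoxymethyl member. The remaining two members show C9-C8 measuring 2.35 Å at the transition state of the acetoxymethyl member and C9-C8 measuring 2.35 Å at the transition state of the 3-furyl member.

How far along the way do those lengths place each member? You need a measure for that. The bond orders are of Wiberg's kind, in the IAO basis, at B3LYP-D3(BJ)/def2-SVP. The two forming bonds have made 15% of their change in bond order on average at the transition state of the dimethoxymethyl member, and the two forming bonds have made 15% of their change in bond order on average at the transition state of the acetoxymethyl member. For the two members with rings on C8, the two forming bonds have made 16% of their change in bond order on average at the transition state of the 3-furyl member, and the two forming bonds have made 16% of their change in bond order on average at the transition state of the pentafluorophenyl member. The transition state is early in all four members.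

One question remains: how evenly do the two forming bonds share the work? The saturated pair has a synchronicity of 0.90 at the transition state of the dimethoxymethyl member and a synchronicity of 0.91 at the transition state of the acetoxymethyl member. The pair with rings has a synchronicity of 0.93 at the transition state of the 3-furyl member and a synchronicity of 0.95 at the transition state of the pentafluorophenyl member. Take one member from each pair and compare the two bonds directly. C9-C8 and N2-C4 are about equally far along at the transition state of the dimethoxymethyl member, and at the transition state of the pentafluorophenyl member, C9-C8 and N2-C4 are about equally far along.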